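How high is the barrier of the step `C([CH2:6][Br:7])CC[N:1]([C@H]1CC[C@H](N)CC1)[C@@H]1C[C@@H]1c1ccc2N(S(c3ccccc3)(=O)=O)CCc2c1>>N1(S(c2ccccc2)(=O)=O)CCc2cc([C@H]3C[C@H]3[N+:1]3([C@H]4CC[C@@H](CC4)N)CCC[CH2:6]3)ccc12.[Br-:7]`, and how long are N1-C6 and C6-Br7 at its transition state?

The forecaster could see the structures, the bonds that change, the level and the medium. It could see no barrier and no length from the calculation. In the reactant, N1 carries a cyclohexyl group, a cyclopropyl group and a chain of four carbons. The terminal carbon of that chain is C6, and C6 bears Br7. The product holds a five-membered ring that contains a positively charged nitrogen, and bromide stands apart as an ion. N1-C6 forms and C6-Br7 breaks. In kind, the step is a displacement of bromide by an amine of the same chain, which closes a ring.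

The forecaster reasoned that two neutral groups become a cation and an anion within one molecule. It reasoned that nothing would support this charge separation in the gas phase. That cost should be the main reason for the height of the barrier. The forecaster expected ring closure and a good, polarizable leaving group to offset part of the cost. It arrived at a moderate free energy barrier from these opposing terms. The forecaster also judged that the transition state should lie late. It expected C6-Br7 to be stretched well beyond its normal length. It expected N1-C6 to be fairly short but clearly longer than the finished bond.

Now the calculation. Both energies and geometries are those of a neural network potential, OrbMol v2. Barriers start from the path's first minimum, as gas-phase free energy (low modes treated after Grimme, 298 K, 1 atm). The step carries a barrier of 26.4 kcal/mol. The blind forecast of 20.5 kcal/mol for the barrier was 5.9 kcal/mol too low. Next comes a 10.6 kcal/mol reaction energy from start to end of the path, where the products lie together as an ion pair. The barrier comes from one starting conformer.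

The geometry of the saddle point answers the second half of the question. The bond orders are Wiberg values, taken from GFN2-xTB. How far apart do C6 and Br7 stand? The optimised reactant has C6-Br7 measuring 1.95 Å at the start of the path. The saddle point has C6-Br7 measuring 2.47 Å at the saddle point, with a C6-Br7 bond order of 0.56. The guess of 2.60 Å for C6-Br7 came out 0.13 Å too long.

And the distance between N1 and C6? The product structure has N1-C6 measuring 1.52 Å in the path's last minimum. The saddle point has N1-C6 measuring 2.07 Å at the transition state, with an N1-C6 bond order of 0.31. The guess of 2.08 Å for N1-C6 came out 0.01 Å too long. By the bond orders, the transition state lies earlier than the forecaster expected. The potential approximates ωB97M-V in def2-TZVPD. The uphill reaction energy belongs to the gas phase. A polar solvent stabilises the ammonium and bromide ions, and there such a ring closure runs downhill.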